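Look at the step on the board: `Clc1ccc(C[C:8]#[CH:4])cc1.C[B:1](Cl)[Cl:9]>>C[B:1](Cl)/[CH:4]=[C:8](/Cc1ccc(Cl)cc1)[Cl:9]`. Two bonds have to form, C4-B1 and C8-Cl9, and one has to break, B1-Cl9. The step drawn here, read from left to right, is a haloboration of an alkyne, boron and the halogen adding to one side over four centres.

What can you read off the drawing alone? C4 is the end carbon of the alkyne and keeps its hydrogen. C8 carries the methylene group that links it to the chlorinated ring. B1 carries a methyl group, one chlorine that stays put, and Cl9. Which atom goes where? B1 ends up on C4, and Cl9 ends up on C8. C4-C8 is drawn as a triple bond on the left of the arrow and as a double bond on the right.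

The saddle point and the minima on both sides were optimised at B3LYP-D3(BJ)/def2-SVP. Every other level you meet today is a single-point energy on those same geometries. So you have two questions to keep in mind. How high is the barrier at the level of the geometry? And what do the other levels give for this one saddle point?

The setting, unless another is named: electronic energy, B3LYP-D3(BJ)/def2-SVP, the gas phase, with a barrier measured from the separated molecules. Here the step carries a barrier of 10.0 kcal/mol above the separated molecules, in electronic energy at B3LYP-D3(BJ)/def2-SVP in the gas phase.

Now keep the geometries as they are and take the next three answers one by one. The step now carries a barrier of 14.7 kcal/mol above the separated molecules, in electronic energy at B3LYP/6-31G(d)//B3LYP-D3(BJ)/def2-SVP in the gas phase. The next answer is a barrier of 12.6 kcal/mol above the separated molecules, in electronic energy at B3LYP-D3(BJ)/def2-TZVP//B3LYP-D3(BJ)/def2-SVP in the gas phase. The third is a barrier of 13.8 kcal/mol above the separated molecules, in electronic energy at ωB97X-D/6-311+G(d,p)//B3LYP-D3(BJ)/def2-SVP in the gas phase.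

What about the two ends of the arrow? Put the same four levels to the same question, in the same order. You start from a reaction energy that comes to -22.0 kcal/mol between the separate, relaxed molecules of the two sides, in electronic energy at B3LYP-D3(BJ)/def2-SVP in the gas phase. Next on your page goes a reaction energy that comes to -16.7 kcal/mol between the separate, relaxed molecules of the two sides, in electronic energy at B3LYP/6-31G(d)//B3LYP-D3(BJ)/def2-SVP in the gas phase. Then you write a reaction energy that comes to -19.0 kcal/mol between the separate, relaxed molecules of the two sides, in electronic energy at B3LYP-D3(BJ)/def2-TZVP//B3LYP-D3(BJ)/def2-SVP in the gas phase. The fourth entry is a reaction energy that comes to -19.1 kcal/mol between the separate, relaxed molecules of the two sides, in electronic energy at ωB97X-D/6-311+G(d,p)//B3LYP-D3(BJ)/def2-SVP in the gas phase.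

Back to the barrier, then. How far does each level stand from the level of the geometry? Take them one at a time. With B3LYP-D3(BJ)/def2-SVP as the reference, B3LYP/6-31G(d)//B3LYP-D3(BJ)/def2-SVP gives a barrier, counted from the separated molecules, that is 4.7 kcal/mol higher, in electronic energy in the gas phase. Now the second: with B3LYP-D3(BJ)/def2-SVP as the reference, B3LYP-D3(BJ)/def2-TZVP//B3LYP-D3(BJ)/def2-SVP gives a barrier, counted from the separated molecules, that is 2.6 kcal/mol higher, in electronic energy in the gas phase. And the third: with B3LYP-D3(BJ)/def2-SVP as the reference, ωB97X-D/6-311+G(d,p)//B3LYP-D3(BJ)/def2-SVP gives a barrier, counted from the separated molecules, that is 3.8 kcal/mol higher, in electronic energy in the gas phase.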